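The reaction as drawn is `C[C:8](=O)[O:2]/[C:4](C)=[C:6](/OC(F)(F)F)[C:7](C(F)(F)F)=[O:1]>>C[C:8](=O)[O:1]/[C:7](C(F)(F)F)=[C:6](/OC(F)(F)F)[C:4](C)=[O:2]`. On the left, the acetyl carbon C8 is bonded to O2, and O2 sits on C4, which also bears a methyl group. C4 is double-bonded to C6, which carries a trifluoromethoxy group. C6 is joined to C7, a ketone carbon that bears a trifluoromethyl group and has O1 as its carbonyl oxygen. Two bonds are at stake: O1-C8 forms and O2-C8 breaks. In the drawing of the right side, C7-C6 rises to a double bond and C6-C4 drops to a single bond. O1-C7 drops to a single bond as well, and C4-O2 rises to a double bond, which leaves C4 as a methyl ketone carbon.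

As drawn, from left to right, this step is a 1,5-shift of an acyl group between the two oxygens of an enol ester of a 1,3-dicarbonyl compound.

The forecaster reasoned that the oxygen of a trifluoromethyl ketone would be a poor nucleophile. It reasoned that O2 would leave only with modest ease and that C8 would be only moderately electrophilic. It pictured a cyclic and orbitally allowed process with a barrier to match. For the two ends of the step, the forecaster argued that a trifluoromethyl group on a carbonyl carbon should destabilize that carbonyl. It expected an alkene carbon bearing an ester oxygen to tolerate the group better. The forecaster concluded that the rearrangement should run downhill.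

Energies are given in electronic energy at ωB97M-V/def2-TZVP//B3LYP-D3(BJ)/def2-SVP in the gas phase, unless something else is named, and a barrier is counted from the reactant at its lowest located minimum. For the climb from the left side to the saddle point, the calculation gives a barrier in electronic energy above the reactant at its lowest located minimum at ωB97M-V/def2-TZVP//B3LYP-D3(BJ)/def2-SVP in the gas phase that comes to 16.2 kcal/mol. The blind forecast of 25.0 kcal/mol for the barrier in electronic energy above the reactant at its lowest located minimum at ωB97M-V/def2-TZVP//B3LYP-D3(BJ)/def2-SVP in the gas phase lies 8.8 kcal/mol over the calculated value.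

With the zero-point term included, the step shows a barrier in electronic energy with zero-point energy above the reactant at its lowest located minimum at ωB97M-V/def2-TZVP//B3LYP-D3(BJ)/def2-SVP in the gas phase that comes to 15.6 kcal/mol. In enthalpy, the same saddle point stands at a barrier in enthalpy above the reactant at its lowest located minimum at ωB97M-V/def2-TZVP//B3LYP-D3(BJ)/def2-SVP in the gas phase that comes to 15.2 kcal/mol.

Next comes the quantity that enters the rate of a step, the gap between the transition state and the reactant once heat and entropy terms are counted.

The harmonic treatment yields a barrier in free energy (harmonic, 1 atm) above the reactant at its lowest located minimum at ωB97M-V/def2-TZVP//B3LYP-D3(BJ)/def2-SVP in the gas phase that comes to 16.7 kcal/mol. Treating the low modes after Grimme yields a barrier in free energy (low modes after Grimme, 1 atm) above the reactant at its lowest located minimum at ωB97M-V/def2-TZVP//B3LYP-D3(BJ)/def2-SVP in the gas phase that comes to 16.3 kcal/mol. The molar standard state brings a barrier in free energy (harmonic, 1 M) above the reactant at its lowest located minimum at ωB97M-V/def2-TZVP//B3LYP-D3(BJ)/def2-SVP in the gas phase that comes to 16.7 kcal/mol. Combined with the Grimme treatment, it brings a barrier in free energy (low modes after Grimme, 1 M) above the reactant at its lowest located minimum at ωB97M-V/def2-TZVP//B3LYP-D3(BJ)/def2-SVP in the gas phase that comes to 16.3 kcal/mol.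

The step leads to the product. The path ends with a 1.2 kcal/mol reaction energy in electronic energy between the minima at the two ends of the path at ωB97M-V/def2-TZVP//B3LYP-D3(BJ)/def2-SVP in the gas phase. The geometry method returns a 1.4 kcal/mol reaction energy in electronic energy between the minima at the two ends of the path at B3LYP-D3(BJ)/def2-SVP in the gas phase. The two sides also show a 1.2 kcal/mol reaction energy in electronic energy between the separate, relaxed molecules of the two sides at ωB97M-V/def2-TZVP//B3LYP-D3(BJ)/def2-SVP in the gas phase. The blind forecast of -3.0 kcal/mol for the reaction energy in electronic energy between the separate, relaxed molecules of the two sides at ωB97M-V/def2-TZVP//B3LYP-D3(BJ)/def2-SVP in the gas phase lies 4.2 kcal/mol under the calculated value.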